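The bonds to be made and broken are named by the labels of the reaction `CC(C)[C@@:7](C)([CH3:3])[N+:2](C)(C)[O-:1]>>CC(C)[C:7](C)=[CH2:3].C[N:2](C)[OH:1]`. As drawn, from left to right, this step is a Cope elimination. H3-O1 forms, and H3-C3 and C7-N2 break. The reactant `CC(C)[C:7](C)([CH3:3])[N+:2](C)(C)[O-:1]` is a tertiary amine oxide: N2 carries a formal positive charge and two methyl groups, and O1, bonded to N2 alone, carries a formal negative charge. C7, the carbon on the other side of N2, is quaternary: its four neighbours are N2, C3, a second methyl group and an isopropyl group. C3 is itself a methyl carbon, and H3 is one of its three hydrogens. The atoms O1, N2, C7, C3 and H3 are linked in that sequence in the reactant. C3-C7 rises to a double bond, and C3 becomes a terminal methylene carbon. The products are the alkene `[CH2:3]=[C:7](C)C(C)C` and the neutral hydroxylamine `C[N:2](C)[OH:1]`, in which O1 bears the former H3 and N2 carries no charge. The geometries come from B3LYP-D3(BJ)/def2-SVP; the barriers, electronic energies in the gas phase, count from the reactant at its lowest located minimum. 24.2 kcal/mol at M06-2X/def2-TZVP, 23.4 kcal/mol at ωB97M-V/def2-TZVP: this step's barrier moves by -0.8 kcal/mol between the two. The 58 steps of its class computed alike show -0.7 kcal/mol in the median for that change, eight of ten between -1.0 kcal/mol and 0.0 kcal/mol: this step lies inside that span. Add the class's median to a barrier at M06-2X/def2-TZVP: in eight of ten or more of these steps the sum lay within 0.7 kcal/mol of the barrier at ωB97M-V/def2-TZVP; on a next step of the class allow for as much. This step itself: 24.2 kcal/mol at M06-2X/def2-TZVP against 23.4 kcal/mol at ωB97M-V/def2-TZVP, 0.8 kcal/mol apart; with the median added 23.5 kcal/mol, 0.1 kcal/mol apart: within the allowance. This step is one of the 58 steps counted.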